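What do the two sides of this step look like, and which bonds differ between them in `C/[N:4]=[C:7](\c1cc(F)cc(F)c1)[N:6]=[N+:5]=[N-:3]>>C[n:4]1[c:7](-c2cc(F)cc(F)c2)[n:6][n:5][n:3]1`?

As drawn, from left to right, this step is an azide-tetrazole ring closure.

A methyl group sits on N4, and a double bond joins N4 to C7. C7 carries a phenyl ring with two fluorine atoms, each meta to C7, and its third partner is N6, the inner end of the azide group. That group runs as a chain from N6 through N5 to N3. N5 bears a formal positive charge. N3, the terminal atom, has N5 as its one neighbour and bears a formal negative charge. The product is a tetrazole: a five-membered ring of C7 and the four nitrogen atoms N4, N6, N5 and N3, with the methyl group on N4, the difluorophenyl group on C7 and no formal charge on any atom. The new bond is N4-N3, which forms between the two ends of the chain N4, C7, N6, N5, N3 and closes the ring. No bond breaks. In the product written with alternating double bonds, N4-C7 and N6-N5 drop to single bonds and C7-N6 rises to a double bond. N4 now has three neighbours: the methyl carbon, C7 and N3.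

A reaction energy is the difference between the reactant and the product, each at its lowest located minimum; all energies are electronic energies in the gas phase; only the level of the energy changes: the geometries are those of B3LYP-D3(BJ)/def2-SVP. At B3LYP/def2-SVP this step's reaction energy is -17.5 kcal/mol; at B3LYP-D3(BJ)/def2-SVP it is -17.8 kcal/mol, a shift of -0.3 kcal/mol. Among the 401 steps counted for this class, shifts run from -1.2 kcal/mol to -0.3 kcal/mol in eight cases of ten, with a median of -0.8 kcal/mol; this step, one of those counted, lies at the upper end of that span. Given a further step of the class, the class's rule gives its reaction energy at B3LYP-D3(BJ)/def2-SVP as the one at B3LYP/def2-SVP less 0.8 kcal/mol, usually to within 0.5 kcal/mol, that span's farthest reach from its median; the margin is on the shift between the two levels alone, not on how accurate either level is. On this step: -17.5 kcal/mol less 0.8 kcal/mol gives -18.3 kcal/mol, against -17.8 kcal/mol at B3LYP-D3(BJ)/def2-SVP, a gap of 0.5 kcal/mol, inside the margin.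

How often such an estimate holds was counted on some computed cases of the class; for further cases it may hold less often.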